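What happens in this azide-alkyne cycloaddition when the isopropyl group on the azide is exchanged for a methylsulfonyl group?

Good question; let us take it slowly and begin with what the drawings tell us. The isopropyl reaction is `CC(C)[N:6]=[N+:4]=[N-:2].c1cc([C:3]#[CH:5])co1>>CC(C)[n:6]1[n:4][n:2][cH:5][c:3]1-c1ccoc1`. The azide `CC(C)[N:6]=[N+:4]=[N-:2]` carries its isopropyl group on N6, at one end of the three-nitrogen chain. The alkyne `[CH:5]#[C:3]c1ccoc1` has its furan ring on C3, while C5 carries a hydrogen. N6-C3 forms and N2-C5 forms, and the product `CC(C)[n:6]1[n:4][n:2][cH:5][c:3]1-c1ccoc1` has a ring of five atoms. The second azide is `CS(=O)(=O)[N:6]=[N+:4]=[N-:2]`, with the methylsulfonyl group on that same N6, and the alkyne stays as it was. The one change therefore sits directly on an atom that gains a bond.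

What could someone foresee from this alone? The forecaster reasoned that the furan ring would push electron density into the triple bond. It reasoned that the filled orbital of the alkyne and the empty orbital of the azide would govern the reaction. The forecaster expected the isopropyl group to act as a weak donor and to leave that interaction poor. The forecaster expected the methylsulfonyl group to pull density out of the azide and to lower its empty orbital. It argued that the azide would then also bend with a smaller distortion penalty. The forecaster concluded that the methylsulfonyl member would have the lower barrier and that a clear gap would separate the two.

What follows is electronic energy at ωB97M-V/def2-TZVP on geometries from B3LYP-D3(BJ)/def2-SVP in the gas phase, with each barrier counted from the separated molecules, wherever nothing else is named. The blind forecast that the methylsulfonyl member would have the lower barrier does not hold: the barrier in electronic energy above the separated molecules at ωB97M-V/def2-TZVP//B3LYP-D3(BJ)/def2-SVP in the gas phase for the isopropyl member, 18.9 kcal/mol, is lower than that for the methylsulfonyl member, 20.8 kcal/mol. As to the size of the gap, the blind forecast of 4.0 kcal/mol for the gap by which the methylsulfonyl member would lie below the other, both barriers taken in electronic energy above the separated molecules at ωB97M-V/def2-TZVP//B3LYP-D3(BJ)/def2-SVP in the gas phase, came out 5.9 kcal/mol too large. Set side by side, the barrier in electronic energy above the separated molecules at ωB97M-V/def2-TZVP//B3LYP-D3(BJ)/def2-SVP in the gas phase of the isopropyl member lies 1.9 kcal/mol below that of the methylsulfonyl member.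

Now let us look at the two transition states, one member beside the other. The changed group stands on N6. The bond to ask about next is N6-C3. N6-C3 at the transition state of the methylsulfonyl member, 2.32 Å, is longer than that bond at the transition state of the isopropyl member, 2.23 Å. N2 stands at the other end of the azide, and its partner is C5. N2-C5 at the transition state of the isopropyl member, 2.13 Å, is longer than that bond at the transition state of the methylsulfonyl member, 2.04 Å. Inside each member, the two distances compare like this: N2-C5 at the transition state of the isopropyl member, 2.13 Å, is shorter than N6-C3, 2.23 Å, and N2-C5 at the transition state of the methylsulfonyl member, 2.04 Å, is shorter than N6-C3, 2.32 Å.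

One definition will help with what comes next: by bond order is meant the Wiberg bond order in the IAO basis, at B3LYP-D3(BJ)/def2-SVP. How much of the change in bond order has been made by the transition state? The mean share of their change in bond order that the two forming bonds have made at the transition state of the methylsulfonyl member, 23%, and that at the transition state of the isopropyl member, 22%, are about the same. Taking the isopropyl member on its own, at the transition state of the isopropyl member, N2-C5 and N6-C3 are about equally far along. How evenly do the two new bonds change? The synchronicity at the transition state of the methylsulfonyl member, 0.77, is smaller than that at the transition state of the isopropyl member, 0.92. And where on the path do these saddle points stand? The transition state is early in both members.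

Where does each step end? The reaction energy in electronic energy between the separate, relaxed molecules of the two sides at ωB97M-V/def2-TZVP//B3LYP-D3(BJ)/def2-SVP in the gas phase for the isopropyl member, -73.8 kcal/mol, is lower than that for the methylsulfonyl member, -64.0 kcal/mol. A second pair of barriers stands beside the first: the barrier in electronic energy above the separated molecules at B3LYP-D3(BJ)/def2-SVP in the gas phase for the methylsulfonyl member, 13.0 kcal/mol, and that for the isopropyl member, 13.3 kcal/mol, are about the same.

Which bond distance at the transition state goes with the barrier in this pair?

In this pair the lower barrier in electronic energy above the separated molecules at ωB97M-V/def2-TZVP//B3LYP-D3(BJ)/def2-SVP in the gas phase goes with the longer N2-C5 distance at the transition state.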